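`[Rh+2:6]<-1<-2<-3<-4([O:3]C(=[O:4])C(C)(C)C)(<-[n:1]5c6c(c([nH]c5-c5[cH:5]cccc5)=O)nn(-c5ccccc5)n6)<-[c]5([c]1(C)[c-]2([c]3(C)[c]54C)C)C`

Rh6 keeps N1 and O3 on both sides of this step, and the pentamethylated ring and the tert-butyl group pass through it untouched. The step, on a rhodium complex of a phenyl-bearing triazolopyrimidinone, is `[Rh+2:6]<-1<-2<-3<-4([O:3]C(=[O:4])C(C)(C)C)(<-[n:1]5c6c(c([nH]c5-c5[cH:5]cccc5)=O)nn(-c5ccccc5)n6)<-[c]5([c]1(C)[c-]2([c]3(C)[c]54C)C)C>>[Rh+2:6]<-1<-2<-3<-4<-5(<-[O:3]=C(C(C)(C)C)[OH:4])([c:5]6ccccc6-c6[n:1]1c1c(nn(n1)-c1ccccc1)c([nH]6)=O)<-[c]1([c]5(C)[c-]4([c]3(C)[c]12C)C)C`. What happens here is a metalation of an aromatic carbon by rhodium, with the proton passed to a bound carboxylate. In the starting complex Rh6 holds pentamethylcyclopentadienyl and pivalate, and N1 of the fused heterocycle sits beside them, while the phenyl ring on the neighbouring carbon carries C5-H5 at its ortho position. A neural network potential named OrbMol v2 provided both geometries and energies. By the drawing, Rh6-C5 and H5-O4 form, and C5-H5 breaks. The transfer runs through a six-membered ring of Rh6, O3, the carboxyl carbon, O4, H5 and C5. The complex is a cation with one charge, computed without a counterion. The start is the form with one arm of the carboxylate free, and the cost of getting there from the chelate is left out.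

Given the structures, the kind of step and a remark on the starting form, and no number, the forecaster read the metal as a cationic, electron-poor rhodium whose pivalate, held through O3 alone, left O4 free, already basic and with no arm to detach. It took the tert-butyl group to make the carboxylate a good base, and it counted the main costs as turning the aryl ring towards the plane of the heterocycle, closing a five-membered metallacycle against the crowded ring ligand, and losing any resting contacts of O4 or the phenyl with the lactam. It judged the fused heterocycle a fairly weak, electron-poor donor that kept the metal electrophilic and helped C5-H5 approach, though its fused ring and carbonyl side might press on the pivalate and the ring ligand (a mistake about the carbonyl, which lies across the pyrimidinone ring from N1 and points away from the metal), and on that balance it settled on a moderate barrier. It pictured the saddle as a concerted transfer, with H5 about midway between C5 and O4, C5-H5 clearly stretched and Rh6-C5 almost formed. For the product it weighed a strong rhodium-aryl bond and a chelate against the lost rhodium-carboxylate bond, with the neutral acid held through its carbonyl, and, as a carboxylate holds firmly to a cation in the gas phase, it called the step slightly uphill.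

OrbMol v2 imitates ωB97M-V/def2-TZVPD, and a small network trained at this level on similar steps corrected the electronic energies. Zero-point energy is missing from the electronic energies, and a hydrogen moves in this step. The measure is gas-phase electronic energy, from the first minimum. The computation yields a climb of 7.7 kcal/mol to the saddle point. The path began from one initial conformer. The guess for the barrier, 16.0 kcal/mol, turned out 8.3 kcal/mol too high. The step ends 9.2 kcal/mol below its start, and the same profile gives 16.9 kcal/mol for the reverse step. On the end minus the start the forecaster offered 3.0 kcal/mol, which is 12.2 kcal/mol too high.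

The new metallacycle holds Rh6, N1, the heterocycle carbon bearing the phenyl, the phenyl carbon joined to it, and C5. Rh6-C5 comes to 2.26 Å in the transition structure, against 2.82 Å in the reactant form and 2.05 Å in the product form. The guess for Rh6-C5 in the transition structure, 2.22 Å, ended up 0.04 Å too short. C5-H5 is 1.09 Å in the reactant form and 1.33 Å at the saddle. The guess for C5-H5 in the transition structure, 1.35 Å, was 0.02 Å too long. On the receiving side, O4 ends up carrying H5 while the acid stays on Rh6 through O3. At the saddle point H5-O4 is 1.33 Å, in the product form 0.98 Å. At the saddle point the angle C5-H5-O4 comes to 161°. Rh6-O3 comes to 2.09 Å at the saddle, against 2.03 Å in the reactant form and 2.18 Å in the product form. Rh6-N1 is 2.12 Å in the reactant form, 2.11 Å at the saddle point and 2.09 Å in the product form. The angle N1-Rh6-C5 is 76° in the transition structure and 78° in the product form. The angle O3-Rh6-C5 is 101° in the transition structure. The earlier and later steps of the cycle were not computed.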